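Which bonds change in this step, and what margin should I keep on its barrier?

Start with the drawing, read from left to right: `[CH:6]#[N+:8][CH2-:2].c1coc(C[C:7]#[CH:5])n1>>c1coc(C[C:7]2=[CH:5][CH2:2][N:8]=[CH:6]2)n1`.

As drawn, from left to right, this step is a 1,3-dipolar cycloaddition of a nitrile ylide to an alkyne.

In the ylide, C6 carries one hydrogen and is triply bonded to N8, which bears the formal positive charge. N8 is joined to C2, a methylene carbon with the formal negative charge. In the alkyne, C5 is the terminal carbon and carries one hydrogen. Its triple-bond partner C7 carries a methylene group, and that methylene links C7 to the oxazole ring at the ring carbon between oxygen and nitrogen. Two bonds form: C6-C7 ties the methine end of the ylide to the substituted alkyne carbon, and C2-C5 ties the methylene end of the ylide to the terminal alkyne carbon. C7-C5, triple in the alkyne, is a double bond in the product. The carbon-nitrogen triple bond of the ylide is a double bond there as well, and both formal charges are gone. The new ring has five members, in the order N8, C2, C5, C7, C6.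

Barriers are heights above the separated molecules; the geometries are those optimised in the gas phase, and a solvent model enters by single-point energies on them; the level is B3LYP-D3(BJ)/def2-SVP throughout, and the kind of energy is electronic.

This step's barrier stands at 4.8 kcal/mol in the gas phase and at 6.3 kcal/mol in a conductor-like polarizable continuum model of toluene; that makes a shift of +1.5 kcal/mol.

Among the steps counted for the class, 305 in all, the barrier shifts by a median of +1.0 kcal/mol, in eight of ten steps by +0.6 kcal/mol to +1.4 kcal/mol; this step, itself counted, lies above that span.

When a further step of the class is taken up, add 1.0 kcal/mol to its barrier in the gas phase to estimate the one in the conductor-like model of toluene, plus or minus 0.4 kcal/mol, the span's greatest distance from the median; the margin is on the shift alone, not on how true the continuum model is.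

For the step at hand, 4.8 kcal/mol plus 1.0 kcal/mol gives 5.8 kcal/mol; in the conductor-like model of toluene the calculation finds 6.3 kcal/mol, so that 0.5 kcal/mol lies between the two, outside the margin; had nothing been added, 1.5 kcal/mol would lie between the two.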